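The exam question: how high is the barrier of the step `COC(OC)c1cc[c:4]([O:3][C:6](C)=[S:5])cc1>>COC(OC)c1cc[c:4]([S:5][C:6](C)=[O:3])cc1`, and what value does it take in each kind of energy and from each starting point?

C4-S5 has to form and C4-O3 has to break. The ring carbon C4 carries O3 in the reactant and S5 in the product. C6 keeps its methyl group and stays bonded to both O3 and S5. O3-C6 rises to a double bond and C6-S5 drops to a single bond. The dimethoxymethyl group stands para to C4 on the ring.

The step drawn here, read from left to right, is a 1,3 shift of an aryl group from oxygen to sulfur in O-aryl thiono compounds.

Three questions are open. How high does the saddle point lie above the reactant? What becomes of that value as one kind of energy replaces another? From which point is it counted?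

Here the level is ωB97M-V/def2-TZVP//B3LYP-D3(BJ)/def2-SVP in the gas phase, energies are told in electronic energy and a barrier is measured from the reactant at its lowest located minimum, save where something else is named. For the saddle point between the two structures, the calculation arrives at a barrier of 43.9 kcal/mol at ωB97M-V/def2-TZVP//B3LYP-D3(BJ)/def2-SVP in the gas phase, in electronic energy, above the reactant at its lowest located minimum.

The next term to bring in is the zero-point energy, and with it the saddle point stands at a barrier of 42.2 kcal/mol at ωB97M-V/def2-TZVP//B3LYP-D3(BJ)/def2-SVP in the gas phase, in electronic energy with zero-point energy, above the reactant at its lowest located minimum. The barrier, counted from the reactant at its lowest located minimum, falls by 1.7 kcal/mol when electronic energy with zero-point energy takes the place of electronic energy at B3LYP-D3(BJ)/def2-SVP in the gas phase. Enthalpy comes next, with a barrier of 42.2 kcal/mol at ωB97M-V/def2-TZVP//B3LYP-D3(BJ)/def2-SVP in the gas phase, in enthalpy, above the reactant at its lowest located minimum. The barrier, counted from the reactant at its lowest located minimum, falls by 1.7 kcal/mol when enthalpy takes the place of electronic energy at B3LYP-D3(BJ)/def2-SVP in the gas phase. Then free energy enters, with a barrier of 42.4 kcal/mol at ωB97M-V/def2-TZVP//B3LYP-D3(BJ)/def2-SVP in the gas phase, in free energy (harmonic, 1 atm), above the reactant at its lowest located minimum. The barrier, counted from the reactant at its lowest located minimum, falls by 1.5 kcal/mol when free energy (harmonic, 1 atm) takes the place of electronic energy at B3LYP-D3(BJ)/def2-SVP in the gas phase. The treatment of the low modes after Grimme yields a barrier of 42.3 kcal/mol at ωB97M-V/def2-TZVP//B3LYP-D3(BJ)/def2-SVP in the gas phase, in free energy (low modes after Grimme, 1 atm), above the reactant at its lowest located minimum. The barrier, counted from the reactant at its lowest located minimum, falls by 1.6 kcal/mol when free energy (low modes after Grimme, 1 atm) takes the place of electronic energy at B3LYP-D3(BJ)/def2-SVP in the gas phase.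

The standard state is the reference pressure or concentration of a species, and a free energy for a dissolved species is quoted at a reference concentration. With that reference, the harmonic treatment arrives at a barrier of 42.4 kcal/mol at ωB97M-V/def2-TZVP//B3LYP-D3(BJ)/def2-SVP in the gas phase, in free energy (harmonic, 1 M), above the reactant at its lowest located minimum. The treatment of the low modes arrives at a barrier of 42.3 kcal/mol at ωB97M-V/def2-TZVP//B3LYP-D3(BJ)/def2-SVP in the gas phase, in free energy (low modes after Grimme, 1 M), above the reactant at its lowest located minimum.

From where is the barrier counted? The reactant is a single molecule, so the count involves no separated partners and no complex. The minimum at the reactant end of the path is a starting point of its own, and from it the climb comes out as a barrier of 43.9 kcal/mol at ωB97M-V/def2-TZVP//B3LYP-D3(BJ)/def2-SVP in the gas phase, in electronic energy, above the minimum at the reactant end of the path.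

Where does the step lead?

The step has a reaction energy of -11.0 kcal/mol at B3LYP-D3(BJ)/def2-SVP in the gas phase, in electronic energy, between the minima at the two ends of the path.

The step also has a reaction energy of -12.0 kcal/mol at ωB97M-V/def2-TZVP//B3LYP-D3(BJ)/def2-SVP in the gas phase, in electronic energy, between the minima at the two ends of the path.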